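A: The forecaster thought at once of an alkyl group handed from one carbon to another. Here is the reactant, `C[CH2:7][C:2](C)(C)[CH:6](O)[C:5](=O)O`, and here are the two products, `C[C:2](C)=[CH:6]O` and `C[CH2:7][C:5](=O)O`.

B: Read the bonds off for me.

A: C2 is the quaternary carbon and carries the ethyl group through C7. C6 bears the hydroxyl group and C5 is the carboxyl carbon. Between reactant and products C2-C7 breaks, C6-C5 breaks, and C7-C5 forms. C2-C6 rises to a double bond. The reacting atoms C2, C7, C5 and C6 make up a ring of four atoms at the transition state.

B: What did the forecaster make of that ring?

A: The forecaster reasoned that a saturated carbon shifting within a four-centre array would find no favourable orbital overlap. It expected a very high barrier on that ground. The forecaster thought that the well-substituted alkene carbon left at C2 would help somewhat. It reasoned that the carbonyl oxygen could take up electron density while C5 accepts the migrating group. The forecaster argued that the lone pair of the hydroxyl oxygen should support the developing double bond. The forecaster judged that giving up two carbon-carbon bonds for one new one would keep the cost very high all the same.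

B: And the geometry?

A: The forecaster pictured C7 sitting about equally distant from C2 and C5. It expected C2-C7 to be clearly stretched, and it expected C7-C5 to be slightly the longer of the two. The forecaster reasoned that bond making and bond breaking would be comparably advanced, so the transition state should be central.

B: Then let us see whose numbers we are using.

The energies are electronic energies at B3LYP-D3/TZVP in the gas phase, each side as the set optimised it, each molecule on its own: the energies and the saddle point come from the RGD1 data set, which assigned the saddle point to this reaction with a trained classifier and reports no path followed from it at a DFT level. Ours are the bond orders (Wiberg, IAO basis) and the IAO charges, at B3LYP-D3(BJ)/def2-SVP on the set's geometries.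

B: Begin with the new bond.

A: The optimised saddle point has a C7-C5 distance of 1.88 Å at the transition state. On that contact, the forecast of 2.28 Å for C7-C5 is 0.40 Å longer than the calculated value.

B: And the bond that C7 gives up?

A: There the structure shows a C2-C7 distance of 2.42 Å. The forecast of 2.20 Å for C2-C7 is 0.22 Å shorter than the calculated value.

B: What about the other breaking bond?

A: Its value is a C6-C5 distance of 1.57 Å, and the calculation assigns it a C6-C5 bond order of 0.82.

B: How far has each bond come in bond order?

A: For the ethyl transfer, C7-C5 has made 61% of its change in bond order, and C2-C7 has made 77% of its change in bond order. For the carboxyl side, C6-C5 has made 13% of its change in bond order. Both comparisons with that bond can be stated: at the transition state, C6-C5 is less advanced than C7-C5, and C2-C7 is further along than C6-C5 at the transition state.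

B: And over all three?

A: On average the three forming and breaking bonds stand at 50% of their change in bond order at the transition state. As to where the saddle point stands, the blind forecast that the transition state would be central holds: this is a central transition state.

B: Now the energies. What does the fragmentation cost overall?

A: The two sides differ by a 15.9 kcal/mol reaction energy. The back reaction faces a reverse barrier of 75.5 kcal/mol above the separate products.

B: How high is the forward climb?

A: The computed result is a barrier above the reactant that comes to 91.4 kcal/mol. Against this figure, the blind forecast of 76.0 kcal/mol for the barrier lies 15.4 kcal/mol under the calculated value.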